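`CC(=O)OC[C:1](=[O:2])[CH2:5][Si:3](C)(C)C`

Notes to self, structures to start with. The reacting carbon C1 is a ketone carbon: it carries O2 by a double bond and has two carbon neighbours. One is the methylene C5, the other an unlabelled methylene that bears the acetate ester through the ester's single-bonded oxygen. C5 holds the silicon, and Si3 carries three methyl groups besides C5, so this is a trimethylsilyl group sitting one carbon away from the ketone. The molecule has two carbonyl groups as drawn, the ketone with C1 and O2 and the one in the acetate. The reaction as drawn: `CC(=O)OC[C:1](=[O:2])[CH2:5][Si:3](C)(C)C>>CC(=O)OC[C:1]([O:2][Si:3](C)(C)C)=[CH2:5]`. The step drawn here, read from left to right, is a 1,3-shift of a silyl group from carbon to oxygen.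

Four atoms take part: Si3, C5, C1 and O2. They start out as a chain, with Si3 on C5, C5 on C1, and O2 on C1. The silicon's new partner is therefore the atom at the far end of the chain C5, C1, O2. Si3-C5 breaks and Si3-O2 forms. C5-C1 rises to a double bond, and C1-O2 drops to a single bond. The three methyl groups stay on Si3 throughout. C5 has two hydrogens on both sides, and C1 has none on either side, so no hydrogen moves in this step. The acetate group and the methylene linking it to C1 are drawn the same on both sides. New in the product is a terminal carbon-carbon double bond at C5, with O2 now a single-bonded bridge from C1 to the silicon.

Geometries from B3LYP-D3(BJ)/def2-SVP; on them electronic energies in the gas phase, barriers from the reactant at its lowest located minimum. Between M06-2X/def2-TZVP and ωB97M-V/def2-TZVP this step's barrier moves by -0.8 kcal/mol: from 34.5 kcal/mol to 33.7 kcal/mol. Of its class 118 steps are computed alike: for them that move has a median of -0.6 kcal/mol, and eight of ten lie between -0.9 kcal/mol and -0.4 kcal/mol: this step lies inside that span. In eight of ten or more of these steps the class's median, added to the barrier at M06-2X/def2-TZVP, gave the barrier at ωB97M-V/def2-TZVP to within 0.3 kcal/mol: on a next step of the class computed alike allow for that much. For this step too the sum came within the allowance: 33.9 kcal/mol, 0.2 kcal/mol from its barrier at ωB97M-V/def2-TZVP; without the median added the miss is 0.8 kcal/mol; this step is one of the 118 steps counted.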